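The bonds to be made and broken stand between the labelled atoms of this reaction: `C[C:1]#[N+:5][O-:2].C[C@@H](Br)[CH:7]=[O:8]>>C[C@@H](Br)[C@@H:7]1[O:2][N:5]=[C:1](C)[O:8]1`. The step drawn here, read from left to right, is a 1,3-dipolar cycloaddition of a nitrile oxide to a carbonyl group.

Which bonds are new? Two bonds form. C1-O8 joins the carbon of the nitrile oxide to the oxygen of the aldehyde, and O2-C7 joins the oxygen of the nitrile oxide to the carbonyl carbon of the aldehyde. C1 and O2 are the two ends of the chain of three atoms C1, N5 and O2, with N5 in the middle. C7 and O8 are the two atoms of the carbonyl group. Each end of the chain therefore finds one atom of the carbonyl group.

Which bonds are lost? None is lost outright: every pair of atoms bonded on the left of the reaction is still bonded on the right. The change lies in the drawn bond orders. C1-N5 is a triple bond in the nitrile oxide and stands as a double bond in the product, and O8-C7 drops to a single bond. The formal charges go as well: N5 is drawn with a plus and O2 with a minus in the nitrile oxide, and the product is drawn with no charges.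

What do the new bonds close? The product holds a ring of five atoms, two carbons, two oxygens and one nitrogen. Going round it, C7 is bonded to O2, O2 to N5, N5 to C1, C1 to O8, and O8 back to C7. At the saddle point, the reacting atoms form a ring of five atoms.

What does the step bear at its reacting atoms? C1 carries a methyl group on both sides of the reaction. N5, O2 and O8 carry no group at all. C7 carries a hydrogen and a neighbouring carbon, and that neighbour is a stereocentre with a bromine, a methyl group and a hydrogen on it. The bromine therefore sits next to a reacting atom and not on one. In the product C7 is a stereocentre too, with a hydrogen, O2, O8 and the bromine-bearing carbon around it.

Counted from the complex of the two partners, the energies are electronic, at B3LYP-D3(BJ)/def2-SVP in the gas phase; how far a bond has come is measured by the share made of its change in Wiberg bond order from end to end of the path. 15.6 kcal/mol is the barrier, -26.3 kcal/mol the reaction energy. The saddle point has C1-O8 at 1.96 Å (bond order 0.31) and O2-C7 at 2.10 Å (bond order 0.31). 31%: so far, on the mean, the two forming bonds have come at the saddle point; over 50 steps of the class, computed alike, the median is 30%, and the middle eight tenths run from 27% to 31%: this step lies at the upper edge of that span, within a point of its end. Up to a reaction energy of -28.4 kcal/mol, their median, these steps make up the more downhill half, with saddle points at a median of 29%; the other half at 31%: in this class the bonds have come less far at the saddle points of the more downhill steps; this step is of the less downhill half. Beside two other classes computed alike, from the most downhill on, each with its median reaction energy and the median of how far the bonds have come at its saddle points: a 1,3-dipolar cycloaddition of an azomethine ylide to an alkyne, 126 steps: -67.5 kcal/mol, 21%; this step's class, 50 steps: -28.4 kcal/mol, 30%; a Diels-Alder reaction of an azine with an alkene, 221 steps: -6.9 kcal/mol, 42%. A next step of this step's class has 3 points to allow for around the class's median: eight of ten or more of its steps keep within that; less far the more downhill that next step is. B3LYP-D3(BJ)/def2-SVP puts this step's reaction energy too high: on the same geometries ωB97M-V/def2-TZVP gives -35.5 kcal/mol. At ωB97M-V/def2-TZVP the median reaction energy for this step's class would be about -38 kcal/mol in place of -28.4 kcal/mol. At ωB97M-V/def2-TZVP the median reaction energy for the Diels-Alder reaction of an azine with an alkene would be about -13 kcal/mol in place of -6.9 kcal/mol.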